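Which bonds change in `COC(=O)[c:5]1nc[cH:6][n:9][n:1]1.CC(C)[C:3]#[CH:8]>>COC(=O)[c:5]1nc[cH:6][cH:8][c:3]1C(C)C.[N:9]#[N:1]`, and what does each molecule become?

Two bonds have to be made, C5-C3 and C6-C8, and two have to be broken, C5-N1 and N9-C6. As drawn, from left to right, this step is a Diels-Alder reaction of a triazine or pyridazine with an alkyne in which dinitrogen leaves in the same kinetic step. From the saddle point the path followed at this level leads down to the aromatic ring and dinitrogen and passes the bicyclic adduct's geometry without stopping at a minimum.

Take the molecules one at a time, starting with the two on the left. The triazine `COC(=O)c1nccnn1` is a six-membered ring of three nitrogen atoms and three carbon atoms, with a methyl ester group on one ring carbon. The alkyne `C#CC(C)C` has a hydrogen on one end of its triple bond and an isopropyl group on the other.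

In the triazine, C5 bears the ester group and is bonded to N1 and to an unlabelled ring nitrogen. C6 bears a hydrogen and is bonded to N9 and to an unlabelled ring carbon. N1 and N9 are bonded to each other and carry no substituent. In the alkyne, C3 bears the isopropyl group and C8 bears the hydrogen.

The right side also holds two molecules. The pyridine `COC(=O)[c:5]1nc[cH:6][cH:8][c:3]1C(C)C` is a six-membered ring of five carbon atoms and one nitrogen atom. Its ring runs through C5, C3, C8 and C6, then the unlabelled carbon and the unlabelled nitrogen, with the ester group and the isopropyl group on neighbouring ring atoms. The other product, `[N:9]#[N:1]`, is dinitrogen: N1 and N9 are joined by a triple bond and are bonded to no other atom.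

The geometries come from B3LYP-D3(BJ)/def2-SVP and stay the same at both levels; all energies are electronic energies in the gas phase; by reaction energy is meant the difference between the separate, relaxed molecules of the two sides. This step's reaction energy is -101.6 kcal/mol at M06-2X/def2-TZVP and -102.9 kcal/mol at ωB97M-V/def2-TZVP; the shift is -1.3 kcal/mol. Over 156 counted steps of this class, the median shift is -1.3 kcal/mol and eight of ten fall between -2.0 kcal/mol and -0.8 kcal/mol; among those counted, this step lies inside that span. As to a further step of the class, take 1.3 kcal/mol off the value at M06-2X/def2-TZVP, and the result estimates its reaction energy at ωB97M-V/def2-TZVP; the margin is 0.7 kcal/mol, that span's farthest reach from its median; such a margin covers the move from one level to the other and says nothing of the error left at the second. Worked on this step, -101.6 kcal/mol less 1.3 kcal/mol makes -102.9 kcal/mol: the value at ωB97M-V/def2-TZVP, to the tenth.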